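Both paths start from the same two molecules. One is the sulfine `C/[C:2](C(=O)C(F)(F)F)=[S+:8]\[O-:1]`. Its C2 carries a methyl group and a trifluoroacetyl group and is double-bonded to S8, and S8 holds O1, with a formal positive charge on S8 and a formal negative charge on O1. The other is the alkyne `FC(F)(F)[C:9]#[CH:3]`. Its C9 bears the trifluoromethyl group, its C3 bears the hydrogen, and a triple bond joins the two.

The atoms C2, S8 and O1 form a chain, and the two alkyne carbons bridge its ends. The product on either path has a ring of five atoms: C2, S8, O1, C3 and C9. Two bonds form on each path. On both, C2-S8 drops to a single bond, and the triple bond between C3 and C9 ends as a double bond.

Which alkyne carbon meets C2, and which meets O1? That is the fork. On one path C2-C9 forms and O1-C3 forms: the carbon with the trifluoromethyl group ends up bonded to C2, and the carbon with the hydrogen ends up bonded to O1. This is the substituted carbon at carbon path, and its product is `C[C@@]1(C(=O)C(F)(F)F)SOC=C1C(F)(F)F`. The substituted carbon at carbon path: this sulfine has two forms, and this step starts from the one with the larger group on carbon across from the oxygen; its barrier and reaction energy count from that form alone.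

On the other path the partners are exchanged: C2-C3 forms and O1-C9 forms, and the carbon with the trifluoromethyl group ends up bonded to O1. This is the substituted carbon at oxygen path, and its product is `C[C@@]1(C(=O)C(F)(F)F)C=C(C(F)(F)F)OS1`. The substituted carbon at oxygen path: this sulfine has two forms, and this step starts from the one with the larger group on carbon across from the oxygen; its barrier and reaction energy count from that form alone.

In both products C2 has four neighbours: the methyl group, the trifluoroacetyl group, S8 and one alkyne carbon. Three questions stay open. How far have the new bonds come at each transition state? How high is each barrier, and which path has the lower one? How do the two products compare in energy?

Take the new bonds. By bond order is meant the Wiberg bond order in the IAO basis, at B3LYP-D3(BJ)/def2-SVP. At the transition state of each path the reacting atoms form a ring of five atoms. Both are s-cis, with the oxygen of the non-reacting carbonyl group on the same side of its bond to C2 as the double bond C2-S8.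

How far along are the two new bonds of the substituted carbon at carbon path? In the optimised structure, C2-C9 stands at 28% of its change in bond order at the transition state of the substituted carbon at carbon path, and O1-C3 stands at 33% of its change in bond order. Has one of the pair come further than the other? O1-C3 and C2-C9 are about equally far along at the transition state of the substituted carbon at carbon path.

Now the substituted carbon at oxygen path, with its exchanged pair of bonds. Here C2-C3 stands at 32% of its change in bond order at the transition state of the substituted carbon at oxygen path, and O1-C9 stands at 29% of its change in bond order.

Where do these two structures stand on the way from the reactants to the products? The transition state is early in both paths. Set side by side, the two paths are about the same in the mean share of their change in bond order that the two forming bonds have made and the synchronicity, all at the transition state.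

The next question concerns the energies of the two transition states. The level is ωB97M-V/def2-TZVP//B3LYP-D3(BJ)/def2-SVP in the gas phase, the energies are given in electronic energy and a barrier is counted from the separated molecules, unless something else is named. How high is each barrier? In the calculation, from the substituted carbon at oxygen path to the substituted carbon at carbon path the barrier in electronic energy above the separated molecules at ωB97M-V/def2-TZVP//B3LYP-D3(BJ)/def2-SVP in the gas phase goes down by 1.2 kcal/mol, from 23.6 kcal/mol to 22.4 kcal/mol. On this comparison, the substituted carbon at carbon path is favoured over the substituted carbon at oxygen path, of the paths computed.

That leaves the two rings themselves, with C2 bonded to C9 on one side of the fork and to C3 on the other. For these two products the calculation finds that the reaction energy in electronic energy between the separate, relaxed molecules of the two sides at ωB97M-V/def2-TZVP//B3LYP-D3(BJ)/def2-SVP in the gas phase on the substituted carbon at oxygen path, -53.6 kcal/mol, is higher than that on the substituted carbon at carbon path, -56.3 kcal/mol.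

The optimised structures carry their own pair of barriers: the barrier in electronic energy above the separated molecules at B3LYP-D3(BJ)/def2-SVP in the gas phase on the substituted carbon at carbon path, 11.7 kcal/mol, is lower than that on the substituted carbon at oxygen path, 13.8 kcal/mol.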